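Look first at what sits on the reacting atoms. In `CO[c:5]1o[cH:3][cH:8][cH:9]1` the ring carbon C5 carries a methoxy group and is bonded to the ring oxygen, while C3, on the other side of that oxygen, carries only a hydrogen. In `C[N:7]=[O:4]` the nitrogen N7 bears a methyl group and is doubly bonded to O4. What has to happen? C3-N7 forms and C5-O4 forms, the ring oxygen ends up as a bridge, and the product is `CO[C@:5]12O[C@H:3]([CH:8]=[CH:9]1)[N:7](C)[O:4]2`. The reacting atoms form a ring of six atoms at the endo transition state.

How high would you put the climb from the structures alone? The forecaster reasoned that the methoxy group should ease the attack of the furan on the nitroso group. It reasoned that the nitroso group would be a very reactive partner. Against this, the forecaster thought that the stabilisation of the furan ring would have to be given up, and that the methoxy group would give up its conjugation. For the reaction energy, the forecaster argued that two new sigma bonds in place of two pi bonds should release energy. It thought that the bicyclic product with its weak nitrogen-oxygen single bond would take some of that back. The forecaster judged that three oxygens on C5 should help the product.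

Now you need a convention: barriers are counted from the separated molecules; unless something else is named they are given in electronic energy, in the gas phase, at ωB97M-V/def2-TZVP//B3LYP-D3(BJ)/def2-SVP. The saddle point stands for a barrier of 11.4 kcal/mol in electronic energy above the separated molecules at ωB97M-V/def2-TZVP//B3LYP-D3(BJ)/def2-SVP in the gas phase. On that climb: the blind forecast of 12.0 kcal/mol for the barrier in electronic energy above the separated molecules at ωB97M-V/def2-TZVP//B3LYP-D3(BJ)/def2-SVP in the gas phase came out 0.6 kcal/mol too high, which counts as a hit. The blind forecast of -14.0 kcal/mol for the reaction energy in electronic energy between the separate, relaxed molecules of the two sides at ωB97M-V/def2-TZVP//B3LYP-D3(BJ)/def2-SVP in the gas phase came out 0.1 kcal/mol too low, which counts as a hit.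

Is that the only number you can quote for this saddle point? Walk through the kinds of energy. With vibrations counted at their ground state, going from electronic energy to electronic energy with zero-point energy at B3LYP-D3(BJ)/def2-SVP in the gas phase raises the barrier, counted from the separated molecules, by 2.1 kcal/mol. One kind further on, you get a barrier of 12.5 kcal/mol in enthalpy above the separated molecules at ωB97M-V/def2-TZVP//B3LYP-D3(BJ)/def2-SVP in the gas phase. Then comes a barrier of 26.7 kcal/mol in free energy (harmonic, 1 atm) above the separated molecules at ωB97M-V/def2-TZVP//B3LYP-D3(BJ)/def2-SVP in the gas phase. Treating the low modes differently leaves you with a barrier of 26.7 kcal/mol in free energy (low modes after Grimme, 1 atm) above the separated molecules at ωB97M-V/def2-TZVP//B3LYP-D3(BJ)/def2-SVP in the gas phase.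

And the standard state? The standard state of a free energy for dissolved species is a fixed reference concentration of one mole per litre for each species, in place of a fixed reference pressure. Quoted that way, the same saddle point stands for a barrier of 24.8 kcal/mol in free energy (harmonic, 1 M) above the separated molecules at ωB97M-V/def2-TZVP//B3LYP-D3(BJ)/def2-SVP in the gas phase.

What do other levels say on the same geometries? Side by side, with the saddle point and the minima on both sides kept as optimised at B3LYP-D3(BJ)/def2-SVP, the barrier in electronic energy above the separated molecules in the gas phase comes to 4.8 kcal/mol at B3LYP-D3(BJ)/def2-SVP, 5.8 kcal/mol at PBE0-D3(BJ)/def2-TZVP, 10.7 kcal/mol at ωB97X-D/6-311+G(d,p), 9.1 kcal/mol at ωB97X-D/def2-SVP and 11.4 kcal/mol at ωB97M-V/def2-TZVP. Against the geometry's own level, in electronic energy in the gas phase, the change from B3LYP-D3(BJ)/def2-SVP to PBE0-D3(BJ)/def2-TZVP//B3LYP-D3(BJ)/def2-SVP moves the barrier, counted from the separated molecules, by 0.9 kcal/mol, which counts as about the same. Next, in electronic energy in the gas phase, the change from B3LYP-D3(BJ)/def2-SVP to ωB97X-D/def2-SVP//B3LYP-D3(BJ)/def2-SVP raises the barrier, counted from the separated molecules, by 4.3 kcal/mol. Finally, in electronic energy in the gas phase, the change from B3LYP-D3(BJ)/def2-SVP to ωB97X-D/6-311+G(d,p)//B3LYP-D3(BJ)/def2-SVP raises the barrier, counted from the separated molecules, by 5.8 kcal/mol.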